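Groups at the reacting atoms, straight off the drawing: `CO[B:7](OC)[CH2:4]/[CH:8]=[CH:9]/c1ccncc1>>CO[B:7](OC)[C@H:9](c1ccncc1)[CH:8]=[CH2:4]`. As drawn, from left to right, this step is a 1,3-borotropic shift of an allylboron compound.

On the left, B7 carries two methoxy groups and one carbon, the methylene C4. C4 is bonded to C8, and C8 is joined by a double bond to C9, drawn trans. C8 bears one hydrogen and has C4 and C9 as its carbon neighbours. C9 bears one hydrogen and a pyridine ring, attached through the ring carbon para to the nitrogen. Read along the chain, the order is boron, methylene, two alkene carbons, ring. Both sides of the arrow are neutral, with no formal charge on any atom, and they hold the same atoms, so the two molecules are isomers.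

The changes all lie among B7, C4, C8 and C9. B7-C9 forms. B7-C4 breaks. C4-C8 rises to a double bond. C8-C9 drops to a single bond. The two methoxy groups stay on B7 and the pyridine ring stays on C9. Every hydrogen stays on its carbon: two on C4, one each on C8 and C9.

What is new on the right: C9 now bears boron, and with its hydrogen, the pyridine ring and C8 it is a stereocentre, drawn with one configuration. C4 has become a terminal methylene with no bond to boron, and the trans double bond has given way to a vinyl group on C9.

Gas phase, electronic energies, barriers from the reactant at its lowest located minimum; the geometries come from B3LYP-D3(BJ)/def2-SVP.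

At B3LYP/def2-SVP this step's barrier is 46.1 kcal/mol, at B3LYP-D3(BJ)/def2-SVP 43.2 kcal/mol: a move by -2.9 kcal/mol.

Over 47 steps of the class, computed alike, that change has a median of -2.5 kcal/mol; its middle eight tenths run from -3.0 kcal/mol to -1.5 kcal/mol: this step lies inside that span.

In eight of ten or more of these steps the class's median, added to the barrier at B3LYP/def2-SVP, gave the barrier at B3LYP-D3(BJ)/def2-SVP to within 1.0 kcal/mol: on a next step of the class computed alike allow for that much.

For this step too the sum came within the allowance: 43.6 kcal/mol, 0.4 kcal/mol from its barrier at B3LYP-D3(BJ)/def2-SVP.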